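Trust nothing that cannot be checked against the drawing: `[CH2:5]=[O+:3][O-:7].COC(=O)[C:1](NC(C)=O)=[CH2:6]>>COC(=O)[C@:1]1(NC(C)=O)[CH2:5][O:3][O:7][CH2:6]1`. The alkene carbon C1 carries two groups, the methoxycarbonyl group and the nitrogen of an acetylamino group. Its partner in the double bond, C6, is a methylene end with no substituent. In the other molecule, C5 is also a methylene end, double-bonded to O3, the middle atom, which bears the formal positive charge. O7, the outer oxygen, bears the formal negative charge and is bonded to O3 alone. As drawn, from left to right, this step is a 1,3-dipolar cycloaddition of a carbonyl oxide to an alkene.

Now count what the drawing demands. C5-C1 is a new bond, joining a methylene end of one molecule to the substituted carbon of the other. O7-C6 is a new bond, joining the outer oxygen to the remaining methylene end. C5-O3 drops to a single bond. C1-C6 drops to a single bond. The product as drawn holds a five-membered ring, with two oxygens in it bonded to each other. Both groups stay on C1, which ends up bonded to four atoms other than hydrogen. The transition state in the calculation has the exo shape, with the methoxycarbonyl group as the reference group, and it is s-cis.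

Before any number is believed, its terms must be plain: energies are given in electronic energy at B3LYP-D3(BJ)/def2-SVP in the gas phase, unless something else is named, and a barrier is counted from the complex of the two partners. The bond orders are of Wiberg's kind, in the IAO basis.

Where does the transition state lie? The transition state comes at 26% of the stretch of the path in which the bonds change. And how far have the bond changes come at that place? Judged by how far the bond changes have come at the transition state, 19% on average (under 40% early, over 60% late), the transition state is early; the per cent of the stretch says where it lies on the way, which is another measure. What do C5-C1 and O7-C6 actually show there? At 26% of the stretch of the path in which the bonds change the electronic energy at B3LYP-D3(BJ)/def2-SVP in the gas phase is 1.5 kcal/mol above the complex of the two partners, with C5-C1 at 2.53 Å (bond order 0.18), O7-C6 at 2.14 Å (0.30).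

How high is the barrier, then? The calculation has the climb at a barrier in electronic energy above the complex of the two partners at B3LYP-D3(BJ)/def2-SVP in the gas phase that comes to 1.5 kcal/mol. Beside it stands a barrier in electronic energy above the complex of the two partners at ωB97M-V/def2-TZVP//B3LYP-D3(BJ)/def2-SVP in the gas phase that comes to 2.9 kcal/mol. Along the path the bonds change in one stage.

What do C5-C1 and O7-C6 show further along, where C5-O3 and C1-C6 are on their way to single bonds? At 76% of the stretch of the path in which the bonds change the electronic energy at B3LYP-D3(BJ)/def2-SVP in the gas phase is 21.9 kcal/mol below the complex of the two partners, with C5-C1 at 1.96 Å (bond order 0.71), O7-C6 at 1.57 Å (0.86). At 76% of that stretch the path is not yet at its end: the energy there lies 28.3 kcal/mol above the minimum at the product end of the path. The calculation finds a reaction energy of -50.2 kcal/mol in electronic energy between the minima at the two ends of the path at B3LYP-D3(BJ)/def2-SVP in the gas phase.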